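`FC(F)[C:7]#[N+:1][S-:2].CC[C:5](C=O)=[CH2:8]`

A difluoromethyl group sits on C7 of `FC(F)[C:7]#[N+:1][S-:2]`, the carbon at one end of the chain C7, N1, S2, with a triple bond C7-N1, a formal plus charge on N1 and a formal minus charge on S2. The other partner, `CC[C:5](C=O)=[CH2:8]`, has a double bond C8-C5: C5 carries an ethyl group and a formyl group, and C8 is a methylene end with two hydrogens and nothing else. The product drawn from these two is `CC[C@@:5]1(C=O)[S:2][N:1]=[C:7](C(F)F)[CH2:8]1`. The step drawn here, read from left to right, is a 1,3-dipolar cycloaddition of a nitrile sulfide to an alkene.

On the product side two bonds are new: C7-C8 forms between the nitrile carbon and the methylene end, and S2-C5 forms between the sulfur and the carbon with the two groups. No bond breaks outright. C8-C5 drops to a single bond, and C7-N1 is drawn as a double bond in place of the triple bond. The formal charges on N1 and S2 are gone from the drawing. The new ring has five members, one sulfur, one nitrogen and three carbons. C5 now holds four different groups and is drawn as one definite hand.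

The energies are electronic, in the gas phase; a reaction energy is the difference between the separate, relaxed molecules of the two sides; the geometries come from B3LYP-D3(BJ)/def2-SVP and stay the same at both levels. This step's reaction energy reads -50.4 kcal/mol at B3LYP-D3(BJ)/def2-SVP and -57.7 kcal/mol at ωB97M-V/def2-TZVP: the reaction energy shifts by -7.3 kcal/mol. Over 792 counted steps of this class, the shift has a median of -7.6 kcal/mol, eight of ten from -9.4 kcal/mol to -6.3 kcal/mol; this step, one of those counted, lies inside that span. As to a further step of the class, its reaction energy at B3LYP-D3(BJ)/def2-SVP less 7.6 kcal/mol stands for the one at ωB97M-V/def2-TZVP, allowing 1.8 kcal/mol, that span's farthest reach from its median; the margin is on the shift between the two levels alone, not on how accurate either level is. Worked on this step, -50.4 kcal/mol less 7.6 kcal/mol makes -58.0 kcal/mol, against -57.7 kcal/mol at ωB97M-V/def2-TZVP; the two values lie 0.3 kcal/mol apart, inside the margin.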